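What sits at the reacting atoms can be read straight off the drawn reaction, `C=CC[N+:2](=[CH2:6])[O-:9].C[C:1]([N+](=O)[O-])=[CH2:8]>>C=CC[N:2]1[CH2:6][C@@:1](C)([N+](=O)[O-])[CH2:8][O:9]1`. On the left stand a nitrone, `C=CC[N+:2](=[CH2:6])[O-:9]`, and an alkene, `[CH2:8]=[C:1](C)[N+](=O)[O-]`. The reacting atoms are N2, C6 and O9 in the nitrone, and C1 and C8 in the alkene.

Which groups does the nitrone bring? N2 bears a formal positive charge and has three neighbours: O9, which bears a formal negative charge; C6, joined to N2 by a double bond; and an allyl group. C6 is a plain methylene end with two hydrogens. O9 carries nothing besides its bond to N2. The allyl group thus stands next to the reacting atoms, on N2, and its own carbon-carbon double bond is drawn the same on both sides of the arrow.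

Which groups does the alkene bring? Its double bond runs from C1 to C8. C1 carries two substituents, a methyl group and a nitro group, both directly on the reacting carbon. C8 is a plain methylene end with two hydrogens. All the substituents of this molecule therefore sit at one end of its double bond.

As drawn, from left to right, this step is a 1,3-dipolar cycloaddition of a nitrone to an alkene.

Which bonds change, and between which atoms? C6-C1 forms, joining the methylene end of the nitrone to the carbon that bears the methyl and nitro groups. O9-C8 forms, joining the oxygen of the nitrone to the methylene end of the alkene. C6-N2 drops to a single bond, and C1-C8 drops to a single bond. The formal charges on N2 and O9 are gone in the product, while the nitro group keeps its own.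

What does the product look like? It is `C=CC[N:2]1[CH2:6][C@@:1](C)([N+](=O)[O-])[CH2:8][O:9]1`, with a ring that runs from N2 through C6, C1, C8 and O9 and back to N2. C1 is now bonded to four carbon or nitrogen neighbours: C6, C8, the methyl group and the nitro group. It is drawn with a defined configuration. The allyl group stays on N2, now a ring atom.

What shape do the reacting atoms take at the saddle point? The transition state of this step is exo, and in it the reacting atoms form a ring of five atoms: N2, C6, C1, C8 and O9.

At B3LYP-D3(BJ)/def2-SVP in the gas phase: electronic energies, counted from the complex of the two partners; a bond's progress is the share made of its change in Wiberg bond order between the path's two ends. 10.6 kcal/mol is the barrier, -21.3 kcal/mol the reaction energy. At the saddle point C6-C1 measures 2.26 Å (bond order 0.32) and O9-C8 measures 1.92 Å (bond order 0.47).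

At the saddle point the two forming bonds have come 40% of their way on the mean; its class, 415 steps computed alike, has a median of 39%, with eight of ten from 30% to 42%: this step lies inside that span. Up to a reaction energy of -20.9 kcal/mol, their median, these steps make up the more downhill half, with saddle points at a median of 37%; the other half at 41%: in this class the bonds have come less far at the saddle points of the more downhill steps; this step is of the more downhill half. Three classes computed alike, in the order of their median reaction energies, each with that median and with the median of how far the bonds have come at its saddle points: a 1,3-dipolar cycloaddition of an azomethine ylide to an alkyne, 123 steps: -67.2 kcal/mol, 21%; this step's class, 415 steps: -20.9 kcal/mol, 39%; a [2+2] cycloreversion of a beta-lactam to an alkene and an isocyanate, 34 steps: +13.8 kcal/mol, 66%. On a next step of this step's class allow for 9 points to either side of the class's median: eight of ten or more of its steps lie within that; less far the more downhill that next step is.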